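The reactant end of the path holds two separate molecules, each with all of its drawn bonds intact. One is `[CH2:3]=[N+:6]([O-:9])c1ccccc1`: C3 is a methylene end joined by a double bond to N6, and N6 also carries the phenyl ring and O9. The formal charges are plus on N6 and minus on O9. The other is `[CH:5]#[C:2]Cl`: a triple bond joins C2, which bears the chlorine, to C5, which bears the hydrogen.

The reaction as drawn is `c1ccc([N+:6](=[CH2:3])[O-:9])cc1.Cl[C:2]#[CH:5]>>Cl[C:2]1=[CH:5][CH2:3][N:6](c2ccccc2)[O:9]1`.

Two bonds must form, C3-C5 and O9-C2. The drawn product has a ring of five atoms: C2, C5, C3, N6 and O9. In that ring C3-N6 drops to a single bond, and C5-C2 is drawn double. N6-O9 is drawn single on both sides. C2 keeps its chlorine, C5 its hydrogen and N6 its phenyl ring, and the formal charges are gone.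

As drawn, from left to right, this step is a 1,3-dipolar cycloaddition of a nitrone to an alkyne.

Two conventions hold for all that comes. The level is B3LYP-D3(BJ)/def2-SVP in the gas phase, the energies are given in electronic energy and a barrier is counted from the complex of the two partners, unless something else is named. By bond order is meant the Wiberg bond order in the IAO basis, by charge the IAO charge.

The atoms to watch are C3 and C5 on one side, O9 and C2 on the other. Where do C3-C5 and O9-C2 stand at the opening of the stretch in which the bonds change? In the calculation, at 3% of the stretch of the path in which the bonds change, the electronic energy at B3LYP-D3(BJ)/def2-SVP in the gas phase is 4.2 kcal/mol above the complex of the two partners, with C3-C5 at 2.65 Å (bond order 0.07), O9-C2 at 2.51 Å (0.07).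

Where on the path does the transition state lie? 34% of the stretch of the path in which the bonds change lies before the transition state. The two forming bonds have made 26% of their change in bond order at the transition state, on average: by that measure (under 40% early, over 60% late) it is early; where it lies on the way, in per cent of the stretch, is another measure.

How high does the transition state stand? The computed path has a barrier of 9.3 kcal/mol at B3LYP-D3(BJ)/def2-SVP in the gas phase, in electronic energy, above the complex of the two partners. Beside it stands a barrier of 12.3 kcal/mol at ωB97M-V/def2-TZVP//B3LYP-D3(BJ)/def2-SVP in the gas phase, in electronic energy, above the complex of the two partners.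

The path runs in one stage.

Back to the pairs C3 and C5, O9 and C2. What lengths and bond orders do C3-C5 and O9-C2 reach at the close of the stretch? On the computed path, at 97% of the stretch of the path in which the bonds change, the electronic energy at B3LYP-D3(BJ)/def2-SVP in the gas phase is 45.4 kcal/mol below the complex of the two partners, with C3-C5 at 1.58 Å (bond order 0.96), O9-C2 at 1.48 Å (0.94). From the point at 97% of that stretch the energy has 8.8 kcal/mol yet to fall to the minimum at the product end of the path. The step as a whole carries a -54.2 kcal/mol reaction energy at B3LYP-D3(BJ)/def2-SVP in the gas phase, in electronic energy, between the minima at the two ends of the path.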